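I start with the groups around the reacting atoms in `C[C:3](=[O:4])[CH:10](C)[CH3:1].C[C-:5]=[NH2+:7]>>[H]/[N:7]=[C:5](\C)[CH:10](C)[C:3](C)([OH:4])[CH3:1]`. On the left, C3 is a ketone carbon: it holds O4, a methyl group and C10. C10 is the branch point next door, with a hydrogen, a methyl group and the methyl carbon C1. The partner is small. C5 bears a methyl group and the negative formal charge, and N7 beside it bears two hydrogens, H7 among them, and the positive formal charge.

On the right, C3 carries a hydroxyl group made of O4 and the former H7, two methyl groups and C10. C10 holds a hydrogen, a methyl group and C5, and N7 has one hydrogen on a carbon-nitrogen double bond. Reading across, C10-C5 forms, C3-C1 forms and O4-H7 forms. C10-C1 breaks and N7-H7 breaks. C3-O4 drops to a single bond. All of this is drawn as a single step.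

The saddle point and the minima on both sides were optimised at B3LYP-D3(BJ)/def2-SVP, and every other level here is a single point on those structures. How high is this saddle point? And what happens to that figure when the structures stay put and only the level changes? Unless something else is named, an energy here is an electronic energy at B3LYP-D3(BJ)/def2-SVP in the gas phase, and a barrier is counted from the separated molecules. For this step, the calculation gives a barrier of 48.0 kcal/mol in electronic energy above the separated molecules at B3LYP-D3(BJ)/def2-SVP in the gas phase.

Now take B3LYP/def2-SVP, which uses the same basis set. There the calculation arrives at a barrier of 54.9 kcal/mol in electronic energy above the separated molecules at B3LYP/def2-SVP//B3LYP-D3(BJ)/def2-SVP in the gas phase. In electronic energy in the gas phase, the change from B3LYP-D3(BJ)/def2-SVP to B3LYP/def2-SVP//B3LYP-D3(BJ)/def2-SVP raises the barrier, counted from the separated molecules, by 6.9 kcal/mol.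

The basis set changes with the next two levels. The first of them is M06-2X/def2-TZVP, and with the structures left as they are it returns a barrier of 53.6 kcal/mol in electronic energy above the separated molecules at M06-2X/def2-TZVP//B3LYP-D3(BJ)/def2-SVP in the gas phase. In electronic energy in the gas phase, the change from B3LYP-D3(BJ)/def2-SVP to M06-2X/def2-TZVP//B3LYP-D3(BJ)/def2-SVP raises the barrier, counted from the separated molecules, by 5.6 kcal/mol.

The remaining level is ωB97M-V/def2-TZVP, on the same structures and with the same basis set as the one just taken, and here the step comes out with a barrier of 54.9 kcal/mol in electronic energy above the separated molecules at ωB97M-V/def2-TZVP//B3LYP-D3(BJ)/def2-SVP in the gas phase. In electronic energy in the gas phase, the change from B3LYP-D3(BJ)/def2-SVP to ωB97M-V/def2-TZVP//B3LYP-D3(BJ)/def2-SVP raises the barrier, counted from the separated molecules, by 6.9 kcal/mol.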